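The 2-fluorophenyl member: `C[C:9](=[O:3])/[CH:1]=[CH:6]\[O:7][C:4](=O)c1ccccc1F>>C/[C:9]([O:3][C:4](=O)c1ccccc1F)=[CH:1]/[CH:6]=[O:7]`

The 4-acetylphenyl member: `CC(=O)c1ccc([C:4](=O)[O:7]/[CH:6]=[CH:1]\[C:9](C)=[O:3])cc1>>CC(=O)c1ccc([C:4](=O)[O:3]/[C:9](C)=[CH:1]\[CH:6]=[O:7])cc1`

As drawn, from left to right, either reaction is a 1,5-shift of an acyl group between the two oxygens of an enol ester of a 1,3-dicarbonyl compound.

What stays the same in both: the reacting frame. A methyl group sits on the ketone carbon C9, whose carbonyl oxygen is O3. C9 is bonded to C1, C1 is double-bonded to C6, and C6 carries O7, the ester oxygen of the enol ester. O7 is bonded to C4, the ester carbonyl carbon, and C9 and O7 stand cis across the C1-C6 double bond as drawn.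

The bond changes are shared too. O3-C4 forms and O7-C4 breaks, which takes the acyl group with its aryl ring from O7 to O3. In the same step, C9-C1 rises to a double bond, C6-O7 rises to a double bond, O3-C9 drops to a single bond and C1-C6 drops to a single bond.

The one changed group is the aryl ring on C4, an atom at which a bond forms and a bond breaks. In the 2-fluorophenyl member, the ring has a fluorine on the carbon next to the one bonded to C4. In the 4-acetylphenyl member, it has an acetyl group on the ring carbon opposite that one, and this acetyl group takes no part in the bond changes as drawn. Each product is again an enol ester: the acyl group sits on O3, C9 keeps its methyl group, and C6 with O7 is an aldehyde.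

Every barrier below is an electronic energy in the gas phase; no structure is optimised anew for either level: the geometries are those of B3LYP-D3(BJ)/def2-SVP; the zero of both barriers is the reactant at its lowest located minimum; two barriers that lie 1.0 kcal/mol or less apart count as too close to call.

At B3LYP-D3(BJ)/def2-SVP one finds a barrier of 16.6 kcal/mol for the 2-fluorophenyl member and of 18.9 kcal/mol for the 4-acetylphenyl member; the 2-fluorophenyl member's is the lower by 2.3 kcal/mol.

At B3LYP-D3(BJ)/def2-TZVP the barrier is 17.0 kcal/mol for the 2-fluorophenyl member and 18.8 kcal/mol for the 4-acetylphenyl member; the 2-fluorophenyl member's is the lower by 1.8 kcal/mol.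

Between B3LYP-D3(BJ)/def2-SVP and B3LYP-D3(BJ)/def2-TZVP the two barriers move by +0.4 kcal/mol (the 2-fluorophenyl member) and -0.1 kcal/mol (the 4-acetylphenyl member); the 4-acetylphenyl member's barrier less the 2-fluorophenyl member's makes a gap of +2.3 kcal/mol before the change and of +1.8 kcal/mol after, a move of 0.5 kcal/mol.

Among 311 counted pairs that 235 reactions of the class form, the sizes of the moves have these medians: 0.3 kcal/mol for a barrier, 0.3 kcal/mol for a gap; for eight of ten gaps the move is 0.7 kcal/mol or less; among the 175 pairs with a called gap at B3LYP-D3(BJ)/def2-SVP the order is the same at B3LYP-D3(BJ)/def2-TZVP for 144, the other way round for none and too close to call for 31; this pair is among those counted.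

When a further pair of the class is taken up, the gap at B3LYP-D3(BJ)/def2-TZVP is estimated as the gap at B3LYP-D3(BJ)/def2-SVP, plus or minus 0.7 kcal/mol in eight cases of ten; the barriers themselves move no further in this class: 0.3 kcal/mol in the median against 0.3 kcal/mol; these numbers are on the change of level alone, not on how true either level is.

Here the gap moves by 0.5 kcal/mol and so lies within the 0.7 kcal/mol that eight of ten keep; and the order stands: the lower barrier is the 2-fluorophenyl member's at B3LYP-D3(BJ)/def2-SVP and at B3LYP-D3(BJ)/def2-TZVP.

How often such an estimate holds was counted on some computed cases of the class; for further cases it may hold less often.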